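Start with the groups on and next to the reacting atoms, as drawn: `C/[N:8]=[N+:2](\C)[N-:3]c1ccc(Br)cc1.C[C:5]#[CH:1]>>C[N:8]1[N:2](C)[N:3](c2ccc(Br)cc2)[C:5](C)=[CH:1]1`. As drawn, from left to right, this step is a 1,3-dipolar cycloaddition of an azimine to an alkyne. The azimine is an open chain of three nitrogens, N8, N2 and N3, with a substituent on each. N8 carries a methyl group and is drawn doubly bonded to N2. N2, the middle nitrogen, carries a second methyl group and the formal positive charge. N3 carries the formal negative charge and an aryl group: a benzene ring with bromine para to the carbon attached to N3. None of the three nitrogens bears a hydrogen. The alkyne is propyne, with its triple bond between C1 and C5. C1 is the unsubstituted end and carries a hydrogen; C5 carries a methyl group and no hydrogen. The two ends of the alkyne are different, and the labels pair them with the ends of the azimine in one definite way: C1 goes with N8, the methyl-bearing nitrogen, and C5 goes with N3, the aryl-bearing nitrogen. Two bonds form: N8-C1 and N3-C5. N8-N2 drops to a single bond. C1-C5 is a triple bond in the alkyne and a double bond in the product. What is new in the product is a five-membered ring of three nitrogens and two carbons, closed by the two new bonds. Each ring atom keeps its substituent, C1 keeps its hydrogen, and the drawn product has no formal charges. Both barriers are electronic energies in the gas phase, counted from the separated molecules, on geometries from B3LYP-D3(BJ)/def2-SVP. 17.0 kcal/mol at M06-2X/def2-TZVP, 16.1 kcal/mol at ωB97M-V/def2-TZVP: this step's barrier moves by -0.9 kcal/mol between the two. Of its class 255 steps are computed alike: for them that move has a median of -0.9 kcal/mol, and eight of ten lie between -1.7 kcal/mol and -0.2 kcal/mol: this step lies inside that span. Add the class's median to a barrier at M06-2X/def2-TZVP: in eight of ten or more of these steps the sum lay within 0.8 kcal/mol of the barrier at ωB97M-V/def2-TZVP; on a next step of the class allow for as much. On this step itself 17.0 kcal/mol with the median added gives 16.1 kcal/mol, 0.0 kcal/mol from the 16.1 kcal/mol at ωB97M-V/def2-TZVP: within that allowance.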